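Let us begin with what stands on the board: `C[C:4]([CH:2]=[CH2:8])=[CH2:1].C1CC[C:9](=[S:7])C1>>C[C:4]1=[CH:2][CH2:8][C:9]2(CCCC2)[S:7][CH2:1]1`. On the left, C4 carries a methyl group and is bonded to two alkene carbons. C1 is a methylene end attached directly to C4, while C2 bears one hydrogen and links C4 to the methylene end C8. In the partner, C9 belongs to a five-membered ring of carbon atoms and is double-bonded to the sulfur S7. The two ring carbons next to C9 are methylene groups.

The step drawn here, read from left to right, is a hetero-Diels-Alder reaction of a diene with a thiocarbonyl compound.

Two bonds form, C8-C9 and C1-S7, so a six-membered ring closes through C1, C4, C2, C8, C9 and S7. C9 ends up shared by both rings, as a spiro centre. In the drawing, C2-C4 rises to a double bond, while C8-C2, C4-C1 and C9-S7 each drop to a single bond.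

We take the saddle point and the minima on both sides as optimised at B3LYP-D3(BJ)/def2-SVP in gas phase. Every other level here is a single point on those structures. So we have two questions for this one saddle point. What does each of the other levels do to the barrier, and what barrier does each level give?

Unless something else is named, barriers are counted from the separated molecules and given in electronic energy, in the gas phase, at B3LYP-D3(BJ)/def2-SVP.

Our first level keeps the basis set of the geometry's own level and changes the functional. Set against B3LYP-D3(BJ)/def2-SVP, B3LYP/def2-SVP//B3LYP-D3(BJ)/def2-SVP raises the barrier, counted from the separated molecules, by 10.5 kcal/mol; both barriers are in electronic energy in the gas phase.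

The next one keeps the functional of the geometry's own level and changes the basis set. Set against B3LYP-D3(BJ)/def2-SVP, B3LYP-D3(BJ)/6-31G(d)//B3LYP-D3(BJ)/def2-SVP moves the barrier, counted from the separated molecules, by 0.2 kcal/mol: the two values count as about the same; both barriers are in electronic energy in the gas phase.

The last one keeps this new basis set and changes the functional. Set against B3LYP-D3(BJ)/def2-SVP, M06-2X/6-31G(d)//B3LYP-D3(BJ)/def2-SVP raises the barrier, counted from the separated molecules, by 3.2 kcal/mol; both barriers are in electronic energy in the gas phase.

With those shifts on the board, how high are the barriers themselves? With the saddle point and the minima on both sides kept as optimised at B3LYP-D3(BJ)/def2-SVP, the barrier in electronic energy above the separated molecules in the gas phase comes to 10.2 kcal/mol at B3LYP-D3(BJ)/def2-SVP, 20.7 kcal/mol at B3LYP/def2-SVP, 10.4 kcal/mol at B3LYP-D3(BJ)/6-31G(d) and 13.4 kcal/mol at M06-2X/6-31G(d).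

Now we turn to the other end of the path and ask what the reaction energy is at each level, writing the values down in the same order. We start from a reaction energy of -37.4 kcal/mol at B3LYP-D3(BJ)/def2-SVP in the gas phase, in electronic energy, between the separate, relaxed molecules of the two sides. Beside it we write a reaction energy of -27.4 kcal/mol at B3LYP/def2-SVP//B3LYP-D3(BJ)/def2-SVP in the gas phase, in electronic energy, between the separate, relaxed molecules of the two sides. Next comes a reaction energy of -36.0 kcal/mol at B3LYP-D3(BJ)/6-31G(d)//B3LYP-D3(BJ)/def2-SVP in the gas phase, in electronic energy, between the separate, relaxed molecules of the two sides. The list closes with a reaction energy of -41.4 kcal/mol at M06-2X/6-31G(d)//B3LYP-D3(BJ)/def2-SVP in the gas phase, in electronic energy, between the separate, relaxed molecules of the two sides.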